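At the reactant end of the path, before any bond has started to change, there is a single molecule, and the whole step, with its labels, is `C[c:9]1[n:5][n:6][n:2](-c2cccc(C3CC3)c2)[n:4]1>>C[C:9]#[N+:4][N-:2]c1cccc(C2CC2)c1.[N:5]#[N:6]`. The step drawn here, read from left to right, is a loss of dinitrogen from a 2,5-disubstituted tetrazole to a nitrile imine.

What does the ring look like at this end? The labelled reactant is `C[c:9]1[n:5][n:6][n:2](-c2cccc(C3CC3)c2)[n:4]1`. Its ring has five atoms, one carbon and four nitrogens. Going round it, the atoms run C9, N5, N6, N2, N4 and back to C9. N4 is therefore the ring atom joined to both C9 and N2, and the neighbours N5 and N6 lie on the opposite side of the ring.

Which groups sit on the ring? C9 carries a methyl group. N2 carries a phenyl ring, attached through one of its carbons, and that phenyl ring bears a cyclopropyl group at the position meta to the attachment. N4, N5 and N6 carry no group at all.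

Which bonds break? Two do, and both are bonds of the ring: C9-N5 breaks and N2-N6 breaks. The ring is cut at two places, so it falls into two pieces. No bond forms between atoms that were apart in the reactant.

What leaves? The piece cut out holds the neighbours N5 and N6, and it is dinitrogen, `[N:5]#[N:6]`. The two atoms were already joined in the ring, and N6-N5 is drawn as a triple bond in this product. Neither atom carries a substituent or a formal charge here.

What stays behind? The other piece is the open chain `C[C:9]#[N+:4][N-:2]c1cccc(C2CC2)c1`, made of the three atoms C9, N4 and N2. C9-N4 is drawn as a triple bond in this product. N4 carries a formal positive charge and N2 a formal negative charge, so the chain is neutral overall.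

Where do the groups end up? The methyl group is still on C9, at one end of the chain. The phenyl ring is still on N2, at the other end, with its cyclopropyl group in the same meta position. Neither group has a bond on the list of those that change.

Energies are electronic, at B3LYP-D3(BJ)/def2-SVP in the gas phase, counted from the minimum at the reactant end of the path; how far a bond has come means the share made of its change in Wiberg bond order between the path's two ends. This step's barrier is 39.7 kcal/mol and its reaction energy +19.1 kcal/mol. The saddle point has C9-N5 at 1.78 Å (bond order 0.53) and N2-N6 at 2.19 Å (bond order 0.31). The 74 steps of its class, computed alike, have a median of 68% for how far the two breaking bonds have come at the saddle point, and eight of ten lie between 67% and 71%; here it is 68% on the mean: this step lies at that median. Cut in two at their median reaction energy, +20.4 kcal/mol, these steps stand so: the less uphill half has its saddle points at a median of 68%, the other half at 69%: within a point of each other: in this class the two halves do not part; this step is of the less uphill half. Three classes, computed alike and ordered by their median reaction energies, each with that median and, behind it, the median of how far the bonds have come at its saddle points: 196 steps of the kind a retro-Diels-Alder loss of dinitrogen from the bicyclic adduct of an azine and an alkene: -35.2 kcal/mol, 39%; 415 steps of the kind a 1,3-dipolar cycloaddition of a nitrone to an alkene: -20.9 kcal/mol, 39%; this step's own class, 74 steps: +20.4 kcal/mol, 68%. Eight of ten or more of the steps of this step's class keep within 3 points of its median; allow for as much on a next step of the class.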